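What could the forecaster see, and what not? It saw the structures, the bonds that change, the level and the medium. It saw no number of the calculation, and so everything it offered had to come from the drawing, which is this: `C=C(C(=O)N(C)C)/[CH:7]=[CH:9]\[CH:5]=[CH:4]/[CH3:2]>>C=C(C(=O)N(C)C)[CH2:7]/[CH:9]=[CH:5]\[CH:4]=[CH2:2]`.

As drawn, from left to right, this step is a [1,5]-sigmatropic hydrogen shift.

What can be read off the structures? In the reactant the methyl carbon C2 carries H2 and is joined to C4. The chain runs on through C5 and C9 to C7, and C7 is bonded to the carbon that bears a methylene end and the dimethylamide group. H2-C2 breaks and H2-C7 forms. C2-C4 and C5-C9 rise to double bonds, while C4-C5 and C9-C7 drop to single bonds. In the product C7 is saturated, and the new diene ends in a methylene at C2. Three things have to be known, then: how far H2 stands from each carbon, how the two carbons share it, and how high the climb is.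

The forecaster reasoned that the cis geometry put C2 and C7 within reach of one another. It expected a cyclic transition state with H2 passing over the chain. The forecaster thought the migrating hydrogen had to be shared between two carbons with little charge stabilisation available. It judged the amide too remote from the two termini to lower the barrier much. The forecaster argued that freezing the methyl rotation and the diene conformation would add an entropic cost to the free-energy barrier. Both partial bonds should be stretched beyond normal length. The forecaster reasoned that the acrylamide unit lost its conjugation with the diene in the product. It inferred from that loss a forming bond to C7 a little shorter than the breaking bond to C2. The forecaster judged the transition state central even so.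

Is there a saddle point to speak of at all? The calculation locates one with a single imaginary frequency of 1581i cm-1. The path has a single stage. What moves in that mode? Of the stretching of the two forming and breaking bonds in the imaginary mode, H2-C7 makes up 52%, and of the stretching of the two forming and breaking bonds in the imaginary mode, H2-C2 makes up 48%.

The distances come next, beginning with the bond that must go. The optimised structures have H2-C2 at 1.10 Å at the reactant end of the path and H2-C2 at 1.44 Å at the transition state. The forecast of 1.44 Å for H2-C2 was exactly right, which counts as a hit. And the bond that must appear? For the landing site the geometry offers H2-C7 at 1.10 Å at the product end of the path, set against H2-C7 at 1.43 Å at the transition state. The forecast of 1.40 Å for H2-C7 was 0.03 Å too short, which counts as a hit. H2-C7 at the transition state, 1.43 Å, and H2-C2, 1.44 Å, are about the same.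

A distance says nothing directly about bonding, so how much bonding does each carbon have at that point? For this question, the bond orders are of Wiberg's kind, in the IAO basis and the charges are IAO charges, at B3LYP-D3(BJ)/def2-SVP. The saddle point shows a bond order of 0.45 for H2-C7 at the transition state and a bond order of 0.45 for H2-C2. Two bonds of the chain show a bond order of 1.42 for C2-C4 and a bond order of 1.51 for C5-C9. The other two show a bond order of 1.40 for C4-C5 and a bond order of 1.30 for C9-C7.

What of the three atoms at the centre of the shift? The calculation sets H2 with a charge of 0.13 e at the reactant end of the path beside H2 with a charge of 0.15 e at the transition state. The path takes C2 with a charge of -0.40 e at the reactant end of the path to C2 with a charge of -0.34 e at the transition state. It takes C7 with a charge of -0.15 e at the reactant end of the path to C7 with a charge of -0.22 e at the transition state.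

How far has each bond come at the saddle point? Along the path H2-C2 and H2-C7 change together. H2-C7 stands at 49% of its change in bond order at the transition state, and H2-C2 stands at 53% of its change in bond order. The two forming and breaking bonds have made 51% of their change in bond order on average. The blind forecast that the transition state would be central holds: the transition state is central.

That leaves the energy, and here the convention has to be fixed: the setting, unless another is named: free energy (harmonic, 1 atm), ωB97M-V/def2-TZVP//B3LYP-D3(BJ)/def2-SVP, the gas phase, with a barrier measured from the minimum at the reactant end of the path. The step comes with a 3.8 kcal/mol reaction energy in free energy (harmonic, 1 atm) between the minima at the two ends of the path at ωB97M-V/def2-TZVP//B3LYP-D3(BJ)/def2-SVP in the gas phase. Does the surrounding medium move the climb? The barrier, counted from the reactant at its lowest located minimum, moves by 0.9 kcal/mol on the way from the gas phase into the SMD (solvation model based on density) continuum model of acetonitrile, at B3LYP-D3(BJ)/def2-SVP, in electronic energy: the two values count as about the same. The other medium gives a like answer: the barrier, counted from the reactant at its lowest located minimum, moves by 0.7 kcal/mol on the way from the gas phase into the SMD (solvation model based on density) continuum model of toluene, at B3LYP-D3(BJ)/def2-SVP, in electronic energy: the two values count as about the same. And how much does the height depend on the functional and basis? One set of structures, the saddle point and the minima on both sides as optimised at B3LYP-D3(BJ)/def2-SVP, gives a barrier in free energy (harmonic, 1 atm) above the minimum at the reactant end of the path in the gas phase of 35.8 kcal/mol at B3LYP-D3(BJ)/def2-SVP, 39.2 kcal/mol at M06-2X/6-311+G(d,p), 37.7 kcal/mol at ωB97X-D/def2-SVP, 38.7 kcal/mol at ωB97X-D/def2-TZVP and 39.2 kcal/mol at ωB97M-V/def2-TZVP. The blind forecast of 38.0 kcal/mol for the barrier in free energy (harmonic, 1 atm) above the minimum at the reactant end of the path at ωB97M-V/def2-TZVP//B3LYP-D3(BJ)/def2-SVP in the gas phase was 1.2 kcal/mol too low, which counts as a hit.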